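What can be read off the drawings before any number is asked for? The amine partner is `C=C(C)[CH:6](C)[NH2:4]`. Its carbon C6 bears the hydrogen H6, a methyl group, an isopropenyl group and the nitrogen N4, which in turn bears H4 and one further hydrogen. The other partner is `C[N:5]=[CH2:8]`, where N5 bears a methyl group and C8 is a methylene end. The products are `[H]/[N:4]=[C:6](/C)C(=C)C` and `C[NH:5][CH3:8]`. Two hydrogens change hands. C8-H6 forms and N5-H4 forms. H6-C6 breaks and H4-N4 breaks. C6-N4 rises to a double bond, and C8-N5 drops to a single bond. The reacting atoms form a ring of six atoms at the transition state.

What would one expect from this alone? The forecaster reasoned that H4 would travel as a proton between two nitrogens and that H6 would travel with hydride character between two carbons. It thought the groups on C6 should help the release of H6, and that the unsubstituted C8 should accept it readily. The forecaster judged that moving two hydrogens in one cyclic transition state should still be costly. The forecaster argued that the proton should be the more mobile of the two, so H4-N4 should change before C8-H6. It expected a central transition state. It also expected a path in two stages through that one transition state, with the proton moving first and the hydride completing afterwards.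

Each of these is a question for the calculation, and two conventions have to be known beforehand. On energies, barriers are counted from the complex of the two partners; unless something else is named they are given in electronic energy, in the gas phase, at B3LYP-D3(BJ)/def2-SVP. On the electronic measures, charges are IAO charges and bond orders are Wiberg bond orders in the IAO basis.

Where do the four bonds to hydrogen stand on the reactant side of the path? The things to look at are the two contacts across the ring and the two bonds that still carry H6 and H4: 25% into the stretch of the path in which the bonds change, the electronic energy at B3LYP-D3(BJ)/def2-SVP in the gas phase stands at 17.9 kcal/mol above the complex of the two partners; C8-H6 is 1.74 Å long (bond order 0.10), N5-H4 is 1.78 Å long (0.08), H6-C6 is 1.12 Å long (0.80), H4-N4 is 1.01 Å long (0.84).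

What has to be known next is where the top lies. In the calculation, the transition state comes at 59% of the stretch of the path in which the bonds change. How high is it there? The path's own level yields a barrier of 33.1 kcal/mol in electronic energy above the complex of the two partners at B3LYP-D3(BJ)/def2-SVP in the gas phase. On the same geometries the second level returns a barrier of 42.7 kcal/mol in electronic energy above the complex of the two partners at ωB97M-V/def2-TZVP//B3LYP-D3(BJ)/def2-SVP in the gas phase. As for the height, the blind forecast of 31.0 kcal/mol for the barrier in electronic energy above the complex of the two partners at B3LYP-D3(BJ)/def2-SVP in the gas phase lies 2.1 kcal/mol under the calculated value. Regarding the place of the top, the blind forecast that the transition state would be central holds: judged by how far the bond changes have come, the transition state is central.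

How do the two transfers compare at that top? For the hydrogen between the carbons, at the transition state, H6-C6 and C8-H6 are about equally far along. For the hydrogen between the nitrogens, H4-N4 and N5-H4 are about equally far along at the transition state. Across the two pairs, at the transition state, C8-H6 is further along than H4-N4.

Beyond the top the same four bonds deserve another look, now with attention to where H4 sits between N4 and N5: 75% into the stretch of the path in which the bonds change, the electronic energy at B3LYP-D3(BJ)/def2-SVP in the gas phase stands at 22.0 kcal/mol above the complex of the two partners; C8-H6 is 1.15 Å long (bond order 0.81), N5-H4 is 1.14 Å long (0.65), H6-C6 is 1.71 Å long (0.12), H4-N4 is 1.43 Å long (0.27).

Does any of this fix a sequence along the path? The blind forecast that H4-N4 would change before C8-H6 along the path has the numbers leaning against it: they put C8-H6 ahead, though not by enough on every measure for a firm call. One question remains, the number of stages: the forecast that the path would run in two stages does not hold: the path has a single stage.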